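The forecaster had the drawn structures, the list of bonds that change, the method and the medium. It had no energy, no distance and no bond order from any calculation.

What the drawing shows is plain enough. The starting material `C[C@@H:6]1O[CH:2]=[C:3](O)[C:9]1=O` is a five-membered ring that holds one oxygen. C6 carries the methyl group and is joined to the ring oxygen and to the carbonyl carbon C9. C2 sits on the other side of the ring oxygen and is doubly bonded to C3, which bears the hydroxy group. In the product `C[C@@H:6]1O[C@@H:2]1[C:3](O)=[C:9]=O` the C6-C9 bond breaks and the C6-C2 bond forms. C6, C2 and the oxygen then make up a three-membered ring. The C3-C2 bond drops to a single bond, and the C9-C3 bond rises to a double bond, so that C9 ends up doubly bonded to C3 and to its oxygen. The reacting atoms C6, C2, C3 and C9 form a ring of four atoms at the transition state.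

The forecaster reasoned that everything about the product costs energy. It argued that a small ring would replace a relaxed one, that a conjugated enol ketone would be traded for a cumulated unit, and that the ring oxygen would give up its conjugation with the alkene. From this the forecaster concluded that the transition state should come late and should look like the product. The forecaster thought that the oxygen on C6 would steady some positive character on the migrating carbon, and that the hydroxy group on C3 would push electrons into the new cumulated unit. It reasoned that neither help would be enough to make the shift easy, and it guessed its barrier from that. For the geometry the forecaster pictured C6 roughly midway between its old and its new partner. The new bond was expected to be already fairly short, and the old bond was expected to be stretched slightly beyond it.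

Now the calculated saddle point, beginning with the bond being made. The optimised structure has a C6-C2 distance of 1.86 Å at the transition state, against a C6-C2 distance of 1.48 Å at the product end of the path. On this distance, the blind forecast of 2.00 Å for C6-C2 at the transition state is 0.14 Å longer than the calculated value and counts as a hit. The bond being given up starts from a C6-C9 distance of 1.54 Å at the reactant end of the path, and the saddle point shows a C6-C9 distance of 2.28 Å at the transition state. The forecast of 2.10 Å for C6-C9 is 0.18 Å shorter than the calculated value. C6 thus sits further towards its new partner than the roughly midway position that the forecaster pictured.

How far each bond has come is a matter of bond orders, and a word on them is needed: the bond orders are of Wiberg's kind, in the IAO basis and the charges are IAO charges, at B3LYP-D3(BJ)/def2-SVP. At the saddle point the calculation finds a bond order of 0.51 for C6-C2 at the transition state and a bond order of 0.24 for C6-C9. In terms of progress, C6-C2 stands at 52% of its change in bond order, and C6-C9 stands at 74% of its change in bond order. The two bonds that only shift their order show a bond order of 1.44 for C9-C3 and a bond order of 1.17 for C3-C2. On average the two forming and breaking bonds stand at 63% of their change in bond order. As to where the saddle point lies along the way, the blind forecast that the transition state would be late holds: the transition state is late. The path has a single stage.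

That leaves the energies, and their convention comes with them: the level is ωB97M-V/def2-TZVP//B3LYP-D3(BJ)/def2-SVP in the gas phase and the energies are given in electronic energy, unless something else is named; a barrier is counted from the minimum at the reactant end of the path. The product side lies at a reaction energy of 37.6 kcal/mol in electronic energy between the minima at the two ends of the path at ωB97M-V/def2-TZVP//B3LYP-D3(BJ)/def2-SVP in the gas phase. For the climb, two other functionals were tried on the same geometries, and they yield a barrier of 80.7 kcal/mol in electronic energy above the minimum at the reactant end of the path at B3LYP-D3(BJ)/def2-SVP in the gas phase and a barrier of 80.3 kcal/mol in electronic energy above the minimum at the reactant end of the path at M06-2X/def2-TZVP//B3LYP-D3(BJ)/def2-SVP in the gas phase. The reference method returns a barrier of 81.2 kcal/mol in electronic energy above the minimum at the reactant end of the path at ωB97M-V/def2-TZVP//B3LYP-D3(BJ)/def2-SVP in the gas phase. Set against that number, the blind forecast of 50.0 kcal/mol for the barrier in electronic energy above the minimum at the reactant end of the path at ωB97M-V/def2-TZVP//B3LYP-D3(BJ)/def2-SVP in the gas phase lies 31.2 kcal/mol under the calculated value.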